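The forecaster saw the structures, the bonds that change, the level and the medium. It saw no number of the calculation. The reaction as drawn is `c1cc(N(C)n2ccc([CH:2]=[O:3])c2)ccn1.C1OCC[C:5]([N:7]2CCC[C@H]2[C:4](=O)[OH:9])=[CH:1]1>>c1cnccc1N(n1ccc([C@H:2]([C@@H:1]2/[C:5](=[N+:7]3\[C@@H](CCC3)[C:4](=O)[O-:9])CCOC2)[OH:3])c1)C`. What happens here is an addition of a proline enamine to an aldehyde.

The substrate bears its aldehyde on a five-membered pyrrole ring. The pyranone proline enamine has a five-membered proline ring and a six-membered ring holding one oxygen. On the left, C2 is the aldehyde carbon, double-bonded to O3. N7 is bonded to C5, and C5 is double-bonded to C1. The carboxyl group has C4 bonded to O9, and O9 bears H9. On the right, C2-C1 is a new bond, O3-H9 is a new bond, and H9-O9 is lost. Two bonds form and one breaks. C5-C1 becomes single, and N7-C5 rises to a double bond. C2-O3 becomes single. The product has a formal positive charge on N7 and a formal negative charge on O9.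

The forecaster pictured a cyclic transition state with acid activation of the carbonyl built in. It reasoned that the pyrrole ring would donate electron density into the carbonyl. That donation should make the aldehyde a poorer electrophile and raise the barrier somewhat. The forecaster expected the ring oxygen to lower the nucleophilicity of the enamine slightly. The transition state should need strong internal electrostatic support from the proton bridge in the gas phase. The forecaster reasoned that the large, polar partners would attract each other strongly. It reasoned that this attraction would pay for part of the intrinsic climb. A positive net barrier should remain. The forecaster expected the C2-C1 bond at the transition state to be advanced but long. The forecaster argued that charge separation in the gas phase would be tolerable only if the proton had moved toward O3. It reasoned that the developing alkoxide would be strongly basic. H9-O9 should therefore be clearly stretched.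

Energies and structures were computed with OrbMol v2 (a neural network potential). Counting starts at the separated molecules, with gas-phase electronic energy.

This step has a 3.3 kcal/mol barrier. The blind guess of 5.0 kcal/mol for the barrier came out 1.7 kcal/mol too high. The two sides differ by a -11.9 kcal/mol reaction energy, between the separate, relaxed molecules of both sides. The barrier belongs to a single starting conformer.

Now the carbon-carbon contact. The computed saddle point shows C2-C1 measuring 2.19 Å at the saddle, beside C2-C1 measuring 1.58 Å at the path's end. The blind forecast of 1.95 Å for C2-C1 in the transition state lay 0.24 Å too short.

GFN2-xTB yielded the bond orders, of Wiberg's kind. Around the new bond, the saddle point carries a C2-C1 bond order of 0.34 at the transition state, with a C5-C1 bond order of 1.38 and an N7-C5 bond order of 1.36. The two oxygen sites show a C2-O3 bond order of 1.31 and an O9-C4 bond order of 1.37. For the proton H9, the computed structure has an O3-H9 bond order of 0.61 and an H9-O9 bond order of 0.21.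

The proton's lengths come last. On the side of O3, the calculation returns an O3-H9 length of 1.07 Å in the transition state, beside O3-H9 of length 0.99 Å at the product end. On the side of O9, the bond that breaks shows an H9-O9 length of 0.98 Å at the path's start, beside H9-O9 at 1.39 Å in the transition structure. The forecast of 1.30 Å for H9-O9 ended up 0.09 Å too short. The potential approximates ωB97M-V in def2-TZVPD. One shift fitted to DFT on related steps lowered the energy of the saddle point by three tenths of a kcal/mol. Zero-point energy is not part of the electronic energies, while a hydrogen moves in this step.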